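Question: for the step `[H]/N=[C:8](\[NH:6]N)[N:2](C)[CH2:5]C>>C[CH2:5][NH:6]N.C[N:2]=[C:8]=N`, which bonds change, how far has each come at the saddle point, and how high is the barrier?

Read the reactant `[H]/N=[C:8](\[NH:6]N)[N:2](C)[CH2:5]C` as drawn. C8 is the central carbon and carries three nitrogen atoms: an imino nitrogen with one hydrogen, the nitrogen N6, and the nitrogen N2. N6 bears one hydrogen and a terminal amino group. N2 bears a methyl group and the ethyl group, whose methylene carbon is C5. On the product side stand two molecules, `C[CH2:5][NH:6]N` and `C[N:2]=[C:8]=N`. In the ethyl-bearing product C5 is bonded to N6; in the other, C8 sits between two double bonds to nitrogen.

Setting the two sides next to each other gives the list of changes. C5-N6 forms. C5-N2 breaks. N6-C8 breaks. N2-C8 rises to a double bond. The reacting atoms N2, C8, N6 and C5 make a ring of four atoms at the transition state, with a saturated carbon placed between two nitrogen atoms.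

What would one expect from the structures alone? The forecaster pictured the step as a substitution at C5 inside the molecule, with N6 expected to attack and N2 expected to leave. The forecaster reasoned that the amino group next to N6 should help the attack, and that the lone pair on N2 could flow toward C8 as the ethyl group departs. The forecaster argued that the cleavage at C8 would be pulled along only once N6 gives up electron density to the new bond, so the break at N2 was expected to be the more advanced of the two breaking bonds. The forecaster thought that poor overlap in a four-membered arrangement should make the transfer of an alkyl group costly.

Now the geometry of the saddle point. The calculation gives lengths of 2.13 Å for C5-N6 and 2.25 Å for C5-N2 and 1.50 Å for N6-C8 at the transition state. On the breaking bond at the ethyl carbon: the forecast of 2.05 Å for C5-N2 is 0.20 Å shorter than the calculated value. On the breaking bond at the central carbon: the forecast of 1.58 Å for N6-C8 is 0.08 Å longer than the calculated value and counts as a hit.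

Lengths of different kinds of bond are awkward to set against each other, and bond orders serve here; charges are IAO charges and bond orders are Wiberg bond orders in the IAO basis, at B3LYP-D3(BJ)/def2-SVP on the data set's geometries. On how far each has come: C5-N2 stands at 64% of its change in bond order at the transition state, and N6-C8 stands at 21% of its change in bond order. For the new bond, C5-N6 stands at 38% of its change in bond order. On the two breaking bonds: the blind forecast that C5-N2 would be further along than N6-C8 at the transition state holds: C5-N2 is further along than N6-C8 at the transition state. The bond between N2 and C8 shows an N2-C8 bond order of 1.38 at the transition state. On where the saddle point stands between the two sides: the three forming and breaking bonds have made 41% of their change in bond order on average, and this is a central transition state.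

Where does the charge sit in the four-membered ring? The calculation finds N2 with a charge of -0.41 e at the transition state and C8 with a charge of 0.30 e.

Only now the energies. A word on convention: barriers are counted from the reactant as the data set optimised it on its own; unless something else is named they are given in electronic energy, in the gas phase, at B3LYP-D3/TZVP. The RGD1 data set reports no path followed from this saddle point at a DFT level; it assigned the saddle point to this reaction with a trained classifier; the energies, at B3LYP-D3/TZVP, are the set's own, and the bond orders and charges are ours, at B3LYP-D3(BJ)/def2-SVP on the set's geometries. The calculation gives an 80.7 kcal/mol barrier in electronic energy at B3LYP-D3/TZVP in the gas phase (above the reactant as the data set optimised it on its own). On the height of the barrier: the blind forecast of 55.0 kcal/mol for the barrier in electronic energy at B3LYP-D3/TZVP in the gas phase (above the reactant as the data set optimised it on its own) lies 25.7 kcal/mol under the calculated value. Comparing the two sides, the calculation gives a reaction energy of 20.6 kcal/mol in electronic energy at B3LYP-D3/TZVP in the gas phase (between the molecules of the two sides, each as the data set optimised it on its own). For the back reaction, in which the two product molecules combine, it gives a reverse barrier of 60.2 kcal/mol in electronic energy at B3LYP-D3/TZVP in the gas phase (above the separate products, each as the data set optimised it on its own).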